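Here is today's problem. Take the step `N[N:2]([NH:7][OH:6])[CH3:9]>>[CH4:9].[NH2+]=[N:2][NH:7][O-:6]`, in which one molecule gives methane and a second fragment. How high is the barrier, and what is the reaction energy? For the convention, energies are given in electronic energy at B3LYP-D3/TZVP in the gas phase, unless something else is named, and a barrier is counted from the reactant as the data set optimised it on its own.

The saddle point and the energies, at B3LYP-D3/TZVP, come from the RGD1 data set, which assigned the saddle point to this reaction with a trained classifier and reports no path followed from it at a DFT level; ours, on the data set's geometries, are the bond orders and charges, at B3LYP-D3(BJ)/def2-SVP.

Now the solution, and you begin with the drawn structures. In the reactant, N2 carries three groups: the methyl carbon C9, an amino group, and N7. N7 in turn carries the oxygen O6, and O6 carries the hydrogen H6. In the products, C9 holds the former H6 as methane, and the other fragment is drawn with a negative formal charge on O6 and a positive one on the terminal nitrogen, which now has a double bond to N2. Which bonds must change, then? C9-N2 breaks, O6-H6 breaks, and C9-H6 forms. Count the atoms involved: C9, N2, N7, O6 and H6, so the reacting atoms form a ring of five atoms at the transition state.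

What does that ring look like at the saddle point? The calculation gives C9-H6 at 1.63 Å and C9-N2 at 2.38 Å and O6-H6 at 1.09 Å at the transition state.

How far has each bond changed there? A word on the measure before we use it: the charges are IAO charges and the bond orders are of Wiberg's kind, in the IAO basis, at B3LYP-D3(BJ)/def2-SVP on the data set's geometries. For the bond from the methyl carbon to nitrogen, the calculation gives a C9-N2 bond order of 0.40 at the transition state, and C9-N2 has made 60% of its change in bond order. For the other two, O6-H6 has made 30% of its change in bond order, and C9-H6 has made 30% of its change in bond order. Set the two breaking bonds side by side: at the transition state, C9-N2 is further along than O6-H6. Set the methyl carbon's two bonds side by side: C9-N2 is further along than C9-H6 at the transition state.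

Do the three bonds change evenly? The calculation gives a synchronicity of 0.76 at the transition state. And where does the saddle point stand between the two sides? On average, the three forming and breaking bonds have made 40% of their change in bond order on average at the transition state, and the transition state is central.

What does the methyl group carry while it sits between its two partners? The calculation gives C9 with a charge of -0.62 e at the transition state and H6 with a charge of 0.26 e.

What about the two bonds of the ring that are drawn single on both sides? The calculation gives an N2-N7 bond order of 1.27 and an N7-O6 bond order of 1.03.

Now you can ask for the energies. How high is the climb? The calculation gives a 57.5 kcal/mol barrier in electronic energy at B3LYP-D3/TZVP in the gas phase (above the reactant as the data set optimised it on its own). What separates the two sides? The calculation gives a -7.3 kcal/mol reaction energy in electronic energy at B3LYP-D3/TZVP in the gas phase (between the molecules of the two sides, each as the data set optimised it on its own). And for the way back, from methane and its partner? The calculation gives a 64.8 kcal/mol reverse barrier in electronic energy at B3LYP-D3/TZVP in the gas phase (above the separate products, each as the data set optimised it on its own).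

The answer: a barrier of 57.5 kcal/mol in electronic energy at B3LYP-D3/TZVP in the gas phase (above the reactant as the data set optimised it on its own); a reaction energy of -7.3 kcal/mol in electronic energy at B3LYP-D3/TZVP in the gas phase (between the molecules of the two sides, each as the data set optimised it on its own).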